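In `C[CH:7]=[O:1].C[C:5]1=N[C:8]1(C)[OH:4]>>C[CH:7]([OH:1])/[C:5](C)=N\[C:8](C)=[O:4]`, a methyl group sits on each of the three reacting carbons, C7, C5 and C8. The class of this step gathers steps that start from two molecules, drawn from a public data set and recomputed at one level, in each of which, as here, a carbon-carbon bond forms, a hydrogen-oxygen bond forms, a carbon-carbon bond breaks, a hydrogen-oxygen bond breaks, a carbon-oxygen single bond becomes a double bond and a carbon-oxygen double bond becomes a single bond. The sorting looks at the changing bonds and at which of them share an atom, at nothing beyond in the molecules; the members hold up to 10 non-hydrogen atoms. One molecule, `C[CH:7]=[O:1]`, is acetaldehyde: C7 bears a hydrogen atom beside its methyl group and is doubly bonded to O1. The other molecule, `C[C:5]1=N[C:8]1(C)[OH:4]`, is a three-membered ring of C5, C8 and one nitrogen atom, with a double bond between C5 and the nitrogen. Beyond its ring bonds, C5 carries its methyl group alone, whereas C8 carries a methyl group and the hydroxyl group O4-H4. H4 is the hydrogen exchanged between the two oxygen atoms: O4-H4 breaks and O1-H4 forms. The ring bond C8-C5 breaks, and C7-C5 forms between the aldehyde carbon and C5. C8-O4 rises to a double bond, and C7-O1 drops to a single bond. At the saddle point the reacting atoms C7, C5, C8, O4, H4 and O1 form a ring of six atoms. The product `C[C:8](=[O:4])/N=[C:5](/C)[CH:7](C)[OH:1]` is an open chain: C7 now bears the hydroxyl group O1-H4, a hydrogen atom, a methyl group and C5, and C8 bears O4 as a carbonyl oxygen beside its methyl group and the nitrogen. One level throughout, B3LYP-D3(BJ)/def2-SVP, geometries and harmonic frequencies included; 298.15 K, ideal gases at 1 atm each; in this class two molecules meet at the saddle point; each barrier is taken from the separated molecules. From electronic to Gibbs free energy a barrier adds three changes: zero-point energy, thermal enthalpy, and entropy times minus the temperature. This step's barrier goes from 22.4 kcal/mol in electronic energy to 35.3 kcal/mol in free energy: by +12.9 kcal/mol. Two molecules become one unit at the saddle point, so free motion turns into vibration: the entropy term alone comes to +13.9 kcal/mol. 109 steps of the class are counted: their median correction is +10.8 kcal/mol, and four of five run from +9.4 kcal/mol to +12.7 kcal/mol; this step's correction lies over that range. On a further step of the class add 10.8 kcal/mol to the electronic barrier and keep a margin of 1.9 kcal/mol: that held in at least four of five counted steps. Tried on this step: 22.4 kcal/mol and 10.8 kcal/mol add up to 33.2 kcal/mol; the calculation gives 35.3 kcal/mol: 2.1 kcal/mol off, outside the margin. This step's electronic barrier is better taken from ωB97M-V/def2-TZVP, which on the same geometries gives 31.0 kcal/mol.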